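`CO[C:3]([O:8][CH2:2][C:4](c1cccc(Cl)c1)=[CH2:7])=[S:6]`

Two bonds are at stake, S6-C7 to be made and O8-C2 to be broken, in this drawing: `CO[C:3]([O:8][CH2:2][C:4](c1cccc(Cl)c1)=[CH2:7])=[S:6]>>CO[C:3](=[O:8])[S:6][CH2:7][C:4](c1cccc(Cl)c1)=[CH2:2]`. As drawn, from left to right, this step is a [3,3] rearrangement of an O-allylic thiono compound to the S-allylic thiolo compound, drawn as one step.

The reactant, `[CH2:7]=[C:4]([CH2:2][O:8][C:3](=[S:6])OC)c1cccc(Cl)c1`, is built around C3, a carbon with three partners: a methoxy group, the oxygen O8 on a single bond and the sulfur S6 on a double bond. O8 leads on to the methylene carbon C2, and C2 is joined to C4. C4 has a double bond out to C7, a terminal methylene carbon, and it also bears a benzene ring with a chlorine at the meta position.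

The product, `[CH2:2]=[C:4]([CH2:7][S:6][C:3](=[O:8])OC)c1cccc(Cl)c1`, has C3 bearing the methoxy group, O8 on a double bond and S6 on a single bond. S6 leads on to the methylene carbon C7, and C7 is joined to C4. C4 has its double bond out to C2, now the terminal methylene carbon, beside the chlorinated ring.

Between the two sides, C3-O8 rises to a double bond and S6-C3 drops to a single bond. In the carbon chain, C2-C4 rises to a double bond and C4-C7 drops to a single bond.

Electronic energies in the gas phase are used throughout; both levels are run on one set of geometries, from B3LYP-D3(BJ)/def2-SVP; a reaction energy is the difference between the reactant and the product, each at its lowest located minimum. This step's reaction energy is -14.7 kcal/mol at M06-2X/def2-TZVP and -16.6 kcal/mol at ωB97M-V/def2-TZVP; the shift is -1.9 kcal/mol. Within the class, over 344 counted steps, the shift has a median of -1.4 kcal/mol, eight of ten from -1.8 kcal/mol to -1.1 kcal/mol; this step is among those counted and lies under that span. As to a further step of the class, its reaction energy at M06-2X/def2-TZVP less 1.4 kcal/mol stands for the one at ωB97M-V/def2-TZVP; 0.4 kcal/mol is the margin, that span's farthest reach from its median; the margin is on the shift between the two levels alone, not on how accurate either level is. For this step the rule yields -14.7 kcal/mol less 1.4 kcal/mol, that is -16.1 kcal/mol, against -16.6 kcal/mol at ωB97M-V/def2-TZVP; the difference, 0.5 kcal/mol, is outside the margin.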